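`C[SiH:4](C)[C:8](c1ccncc1)=[O:2]>>C[SiH:4](C)[O:2][C:8]c1ccncc1` and `C[SiH:4](C)[C:8](C1OCCO1)=[O:2]>>C[SiH:4](C)[O:2][C:8]C1OCCO1`.

As drawn, from left to right, either reaction is a 1,2-shift of silicon from carbon to oxygen in an acylsilane.

Both reactions share the same reacting core: a silicon atom, Si4, that bears two methyl groups and one hydrogen and is bonded to the carbonyl carbon C8, whose oxygen is O2. In the 4-pyridyl member and the 1,3-dioxolan-2-yl member alike, the bond Si4-O2 forms, the bond Si4-C8 breaks, and C8-O2 drops to a single bond. The methyl groups and the hydrogen stay on Si4 as drawn. The one group that is changed sits directly on C8, an atom that loses a bond in the reaction. In the 4-pyridyl member, C8 is joined to a six-membered ring of five carbons and one nitrogen, through the ring carbon opposite that nitrogen. In the 1,3-dioxolan-2-yl member, C8 is joined to a saturated five-membered ring of three carbons and two oxygens, through the ring carbon that lies between the two oxygens. Neither ring has a bond that forms or breaks as drawn. In each product, O2 bridges Si4 and C8, and C8 is a carbene carbon with two bonds, one to O2 and one to the ring.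

No lower barrier is named where the two lie within 1.0 kcal/mol; both members' barriers are counted from the reactant at its lowest located minimum; the geometries come from B3LYP-D3(BJ)/def2-SVP for both levels; all barriers here are electronic energies in the gas phase. For the 4-pyridyl member the barrier at B3LYP-D3(BJ)/def2-SVP is 37.3 kcal/mol, for the 1,3-dioxolan-2-yl member it is 40.7 kcal/mol; the 4-pyridyl member's is the lower by 3.4 kcal/mol. At ωB97M-V/def2-TZVP, the 4-pyridyl member has a barrier of 30.4 kcal/mol and the 1,3-dioxolan-2-yl member one of 33.2 kcal/mol: the 4-pyridyl member has the lower one, by 2.8 kcal/mol. With the change of level the 4-pyridyl member's barrier moves by -6.9 kcal/mol and the 1,3-dioxolan-2-yl member's by -7.5 kcal/mol; the gap, the 1,3-dioxolan-2-yl member's barrier less the 4-pyridyl member's, goes from +3.4 kcal/mol to +2.8 kcal/mol: a move of 0.6 kcal/mol. Among 98 counted pairs that 80 reactions of the class form, a single barrier moves by a median of 6.8 kcal/mol, the gap of a pair by a median of 0.5 kcal/mol, signs left aside; eight of ten gaps keep within 1.0 kcal/mol; 60 of the pairs have a gap that is called at B3LYP-D3(BJ)/def2-SVP: at ωB97M-V/def2-TZVP the order is kept in 54 of these, turned round in none and too close to call in 6; the count holds this pair too. For a further pair of this class, carry the gap over from B3LYP-D3(BJ)/def2-SVP to ωB97M-V/def2-TZVP unchanged and allow 1.0 kcal/mol, which covers eight cases of ten; a barrier by itself moves by 6.8 kcal/mol in the median, at least twice as far as a gap (0.5 kcal/mol); what is counted is how the change of level carries through a pair, not the error of either level. Here the gap moves by 0.6 kcal/mol and so lies within the 1.0 kcal/mol that eight of ten keep; the 4-pyridyl member has the lower barrier at B3LYP-D3(BJ)/def2-SVP and at ωB97M-V/def2-TZVP alike: the order holds.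

How often such an estimate holds was counted on some computed cases of the class; for further cases it may hold less often.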